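What changes in the step `c1ccc(-c2cc[c:1]([N+:5]#[C-:9])cc2)cc1>>c1ccc(-c2cc[c:1]([C:9]#[N:5])cc2)cc1`, and what stands at the reacting atoms on each side? As drawn, from left to right, this step is a rearrangement of an isocyanide to a nitrile.

Two bonds have to change: C1-C9 forms and C1-N5 breaks. The reactant `[C-:9]#[N+:5][c:1]1ccc(-c2ccccc2)cc1` is a biphenyl, two benzene rings joined by one single bond. One of these rings bears the isocyano group at C1, the ring carbon para to that link, and the other ring is an unsubstituted phenyl group. Within the isocyano group, N5 is the atom bonded to C1; it carries a formal positive charge and a triple bond to C9. C9 is the terminal atom of the group, has N5 as its one neighbour and carries a formal negative charge. The product `[N:5]#[C:9][c:1]1ccc(-c2ccccc2)cc1`, drawn with no formal charges, is the nitrile built on the biphenyl skeleton, with a cyano group at C1. In this cyano group, C9 is the atom bonded to the ring carbon C1 and has a triple bond to N5. N5 is the terminal atom, with C9 as its one neighbour.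

Both levels are run on one set of geometries, from B3LYP-D3(BJ)/def2-SVP; all energies are electronic energies in the gas phase; by reaction energy is meant the difference between the reactant and the product, each at its lowest located minimum. This step's reaction energy is -19.4 kcal/mol at B3LYP-D3(BJ)/def2-SVP and -21.1 kcal/mol at B3LYP-D3(BJ)/def2-TZVP: a shift of -1.7 kcal/mol. In this class, with 192 steps counted, the shift has its median at -1.6 kcal/mol; -1.7 kcal/mol to -1.3 kcal/mol holds eight of ten; this step is among those counted and lies at the lower end of that span. For a further step in this class, the class's rule gives its reaction energy at B3LYP-D3(BJ)/def2-TZVP as the one at B3LYP-D3(BJ)/def2-SVP less 1.6 kcal/mol; the margin is 0.3 kcal/mol, as far as that span reaches from the median; what the margin covers is the shift's spread among the counted steps, not the error of either level. On this step: -19.4 kcal/mol less 1.6 kcal/mol gives -21.0 kcal/mol; the value computed at B3LYP-D3(BJ)/def2-TZVP is -21.1 kcal/mol; the difference, 0.1 kcal/mol, is inside the margin.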